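`C=C/[CH:3]=[CH:6]\[CH:5]=[CH:1]/[CH2:9]C1CCC1>>C=C[CH2:3]/[CH:6]=[CH:5]\[CH:1]=[CH:9]\C1CCC1`

`C=C/[CH:3]=[CH:6]\[CH:5]=[CH:1]/[CH2:9]NC(C)=O>>C=C[CH2:3]/[CH:6]=[CH:5]\[CH:1]=[CH:9]\NC(C)=O`

The two reactions shown share their class: either one, taken from left to right as drawn, is a [1,5]-sigmatropic hydrogen shift.

The single change between the two reactions is the group on C9: the cyclobutyl member carries a cyclobutyl group there, the acetamido member an acetamido group. The cyclobutyl group is a four-membered carbon ring, bound through one ring carbon; the acetamido group is bound through its nitrogen, which also bears an acetyl carbonyl. On the left-hand side of each reaction stands an open chain with a vinyl end joined to C3, double bonds at C6-C3 and C1-C5, and C9 as a saturated carbon holding H9 and the group. On the right-hand side stands an open chain in which C3 is the saturated carbon holding the former H9 and C9 is a double-bonded carbon. The bond changes are common to both members. The H9-C3 bond forms, and the H9-C9 bond breaks. C9-C1 rises to a double bond, and C5-C6 rises to a double bond. C1-C5 drops to a single bond, and C6-C3 drops to a single bond. On both sides the group stands directly on C9, an atom whose bonds change: on the left-hand side C9 holds H9, and on the right-hand side C9 is one end of the double bond to C1.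

A difference of 1.0 kcal/mol or less is too close to call; above that, the lower reaction energy is the more negative or less positive one; at neither level is a structure relaxed again: reactants and products stand as optimised at B3LYP-D3(BJ)/def2-SVP; gas phase and electronic energy are common to the four reaction energies; both reaction energies are defined alike: the difference between the reactant and the product, each at its lowest located minimum, with the left-hand side subtracted.

At B3LYP/def2-SVP, 3.7 kcal/mol is computed as the reaction energy of the cyclobutyl member, -0.2 kcal/mol as that of the acetamido member; the acetamido member's reaction energy is the lower of the two, by 3.9 kcal/mol.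

The cyclobutyl member has a reaction energy of 4.9 kcal/mol at B3LYP-D3(BJ)/def2-SVP, the acetamido member one of -0.8 kcal/mol; the two differ by 5.7 kcal/mol, with the acetamido member the lower.

Subtracting the cyclobutyl member's reaction energy from the acetamido member's gives the energy of a formal exchange: the acetamido member's reaction forwards, the cyclobutyl member's backwards.

The shifts from B3LYP/def2-SVP to B3LYP-D3(BJ)/def2-SVP are +1.2 kcal/mol (the cyclobutyl member) and -0.6 kcal/mol (the acetamido member); the difference reads -3.9 kcal/mol at B3LYP/def2-SVP and -5.7 kcal/mol at B3LYP-D3(BJ)/def2-SVP and so changes by 1.8 kcal/mol.

From 139 reactions of this class 243 pairs were formed and counted: this change of level shifts a reaction energy by 0.7 kcal/mol and the difference within a pair by 0.4 kcal/mol, median sizes; in eight pairs out of ten the difference changes by at most 1.1 kcal/mol; for the 134 pairs that can be ranked at B3LYP/def2-SVP, the ranking at B3LYP-D3(BJ)/def2-SVP is the same in 117, reversed in 2 and too close to call in 15; this pair was itself counted for the class.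

Looking ahead to the next pair of this class, no correction is applied: the difference at B3LYP/def2-SVP is taken over at B3LYP-D3(BJ)/def2-SVP, and eight times out of ten that misses by 1.1 kcal/mol or less; in 117 of the 134 ranked pairs the lower member stays the same; for a single reaction energy the median shift is 0.7 kcal/mol: above a difference's 0.4 kcal/mol, yet under twice that; the 1.1 kcal/mol reflects how the differences scatter, not how accurate either level is.

Held against that rule, this pair's difference changes by 1.8 kcal/mol, outside the rule's 1.1 kcal/mol; and the acetamido member keeps the lower reaction energy from B3LYP/def2-SVP to B3LYP-D3(BJ)/def2-SVP.

How often such an estimate holds was counted on some computed cases of the class; for further cases it may hold less often.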